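The step as drawn is `C[CH2:4][C@@H:9](O)[CH2:1][OH:5]>>C/[CH:4]=[CH:9]\O.[O:5]=[CH2:1].[H][H]`: in the four-carbon diol `C[CH2:4][C@@H:9](O)[CH2:1][OH:5]`, a methyl group sits on C4, a hydroxyl group on C9, and the other hydroxyl oxygen, O5, on the terminal methylene carbon C1. The bonds that change in this step: a hydrogen-hydrogen bond forms, a carbon-carbon bond breaks, a carbon-hydrogen bond breaks, a hydrogen-oxygen bond breaks, a carbon-carbon single bond becomes a double bond and a carbon-oxygen single bond becomes a double bond; the members of its class, steps that start from one molecule, drawn from two public data sets and recomputed here, share this pattern. For the class it counts which bonds change and which of them share an atom, nothing else in the molecule; no member has more than 8 non-hydrogen atoms. C4 is a methylene carbon that carries H4 and one further hydrogen beside its methyl group. C9, the drawn stereocentre, stands between C4 and C1 and carries one hydrogen beside its hydroxyl group. C1 carries two hydrogens, and H5 is the hydroxyl hydrogen on O5. One molecule gives three. C9-C1 breaks, which parts the chain between the two carbons that bear oxygen. C4-H4 and O5-H5 break, and H4-H5 forms, the bond of the dihydrogen `[H][H]`. C4-C9 rises to a double bond. C1-O5 rises to a double bond. The new carbon-carbon double bond belongs to the enol `C/[CH:4]=[CH:9]\O`, where C4 bears the methyl group and one hydrogen, and C9 the hydroxyl group and one hydrogen; the new carbon-oxygen double bond belongs to formaldehyde, `C=O`. At the saddle point the reacting atoms form a ring of six atoms. Geometries from B3LYP-D3(BJ)/def2-SVP; on them electronic energies in the gas phase, barriers from the minimum at the reactant end of the path. This step's barrier is 94.8 kcal/mol at M06-2X/def2-TZVP and 95.2 kcal/mol at ωB97M-V/def2-TZVP: it moves by +0.4 kcal/mol. Its class, 42 steps computed alike, has a median of +0.2 kcal/mol for that change, with eight of ten from -1.0 kcal/mol to +0.6 kcal/mol: this step lies inside that span. A small median move, +0.2 kcal/mol: the allowance is what to mind; for a next step of this class computed alike, add the class's median to its barrier at M06-2X/def2-TZVP and allow 1.2 kcal/mol either way for the barrier at ωB97M-V/def2-TZVP: it held in eight of ten or more of these steps. With nothing added this step's barrier at M06-2X/def2-TZVP lies 0.4 kcal/mol from the one at ωB97M-V/def2-TZVP; the class's median brings it to 95.0 kcal/mol, which is 0.2 kcal/mol off: within the allowance. The 42 steps counted include this step.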